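`CC(C)C[C:4]1=[CH:3][CH:6]=[CH:9][C@@:7]1(C)[CH:2]=O`

Right, what sits where. C7 carries a methyl group and the formyl carbon C2. It also has ring bonds to C4 and C9. C4 carries an isobutyl group, and C9 carries a hydrogen. Here is the whole step: `CC(C)C[C:4]1=[CH:3][CH:6]=[CH:9][C@@:7]1(C)[CH:2]=O>>CC(C)C[C:4]1=[C:7](C)[C@H:9]([CH:2]=O)[CH:6]=[CH:3]1`. The ring has five carbons in both structures. I read the changes off the drawing. C2-C9 forms. C2-C7 breaks. C7-C4 rises to a double bond, and so does C6-C3. C3-C4 drops to a single bond, and so does C9-C6. On the right, C9 holds the formyl group and a hydrogen, and C7 holds its methyl group on a ring double bond.

The step drawn here, read from left to right, is a [1,5]-sigmatropic shift of an acyl group around a cyclopentadiene ring.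

The forecaster reasoned that no intermediate was plausible. It pictured C2 held close to both C7 and C9 throughout. The forecaster expected C2-C7 to lengthen as C2-C9 formed, in one event, with neither bond change leading. It reasoned that the carbonyl pi orbital could overlap with the diene orbitals in the bridging geometry. That overlap should keep the barrier down. The forecaster expected a mildly exothermic step, with the methyl group ending on a more substituted ring double bond. Such a step should have its transition state near the midpoint, with C2 bridging C7 and C9. The forecaster concluded with a figure for the barrier, a central transition state, the two bond changes together and a one-stage path.

Now I follow the path myself. Unless something else is named, an energy here is an electronic energy at B3LYP-D3(BJ)/def2-SVP in the gas phase and a barrier is counted from the minimum at the reactant end of the path. Charges are IAO charges and bond orders are Wiberg bond orders in the IAO basis. I watch C2 between C7 and C9: the point at 26% of the stretch of the path in which the bonds change has an electronic energy at B3LYP-D3(BJ)/def2-SVP in the gas phase of 7.0 kcal/mol above the minimum at the reactant end of the path, with 2.06 Å for C2-C9 (bond order 0.19), 1.65 Å for C2-C7 (0.76).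

Where does the transition state lie? The transition state lies at 41% of the stretch of the path in which the bonds change. The blind forecast that the transition state would be central holds: the two forming and breaking bonds have made 48% of their change in bond order at the transition state, on average: by that measure (under 40% early, over 60% late) it is central; where it lies on the way, in per cent of the stretch, is another measure.

I take the two bonds at C2 next. Do they change together or one after the other? The blind forecast that the two bonds would change together along the path holds: along the path C2-C7 and C2-C9 change together. Per bond, C2-C7 reaches half of its change at 41% of the stretch of the path in which the bonds change, and C2-C9 reaches half of its change at 42% of that stretch.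

How many stages does the path run in? The blind forecast that the path would run in one stage holds: the path has a single stage.

How high is the top of the path? The calculation finds a barrier that comes to 12.8 kcal/mol above the minimum at the reactant end of the path, in electronic energy at ωB97M-V/def2-TZVP//B3LYP-D3(BJ)/def2-SVP in the gas phase. Beside that figure stands a barrier that comes to 12.2 kcal/mol above the minimum at the reactant end of the path, in electronic energy at B3LYP-D3(BJ)/def2-SVP in the gas phase. The blind forecast of 20.0 kcal/mol for the barrier in electronic energy above the minimum at the reactant end of the path at B3LYP-D3(BJ)/def2-SVP in the gas phase lies 7.8 kcal/mol over the calculated value.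

Then I return to C2-C9 and C2-C7: the point at 98% of the stretch of the path in which the bonds change has an electronic energy at B3LYP-D3(BJ)/def2-SVP in the gas phase of 0.4 kcal/mol below the minimum at the reactant end of the path, with 1.56 Å for C2-C9 (bond order 0.89), 2.26 Å for C2-C7 (0.09). The point at 98% of that stretch is not the path's end: its energy stands 2.6 kcal/mol above the minimum at the product end of the path. The step has a reaction energy that comes to -3.0 kcal/mol between the minima at the two ends of the path, in electronic energy at B3LYP-D3(BJ)/def2-SVP in the gas phase.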